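Can you walk me through this step from its structures, and tell me what its barrier says about a further step of the same class?

Gladly; start with the groups that sit on and next to the reacting atoms, as the reaction draws them: `C[N+:8]([B-:4](F)(F)[CH2:1][C:7](c1cc(F)cc(F)c1)=[CH2:3])=[CH2:2]>>C[N:8]([B:4](F)F)[CH2:2][CH2:3][C:7](c1cc(F)cc(F)c1)=[CH2:1]`.

The step drawn here, read from left to right, is a transfer of the allyl group from boron to the imine carbon within the adduct of an allylborane with an imine, over a ring of six, giving an aminoborane.

On the left stands the adduct. B4 is a four-coordinate boron that carries two fluorines, N8 and the methylene carbon C1, and it bears a formal negative charge. Its neighbour N8 bears a formal positive charge, carries a methyl group and is double-bonded to C2, a terminal methylene carbon with no other heavy atom on it. C1 leads to C7, which carries a phenyl ring with a fluorine at each of its two meta positions and is double-bonded to C3, a second terminal methylene carbon.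

On the right stands the aminoborane. N8 bears the methyl group, B4 with its two fluorines, and C2, and neither N8 nor B4 has a formal charge. From N8 a chain runs through C2 and C3 to C7, which keeps the aryl ring and now has C1 as its terminal methylene carbon.

Between these two structures, C3-C2 forms and C1-B4 breaks. C3-C7 drops to a single bond, C7-C1 rises to a double bond, and N8-C2 drops to a single bond.

The structures are the gas-phase ones throughout, and a solvent model is laid on them in single-point calculations; each barrier stands above the reactant at its lowest located minimum; the barriers told here are electronic energies, all at B3LYP-D3(BJ)/def2-SVP.

The barrier of this step is 5.2 kcal/mol in the gas phase, 6.0 kcal/mol in a conductor-like polarizable continuum model of toluene; that makes a shift of +0.8 kcal/mol.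

Across the 192 steps counted in this class, eight of ten shifts lie from +0.6 kcal/mol to +1.8 kcal/mol, around a median of +1.1 kcal/mol; this step belongs to those counted and lies within that span.

Where a further step of this class comes in, to get the barrier in the conductor-like model of toluene, add 1.1 kcal/mol to the one in the gas phase, the margin being 0.7 kcal/mol, the span's greatest distance from the median; what the margin covers is the shift's spread among the counted steps, not a model's error; at 0.7 kcal/mol the margin is over half of the median's 1.1 kcal/mol: the rule says which way the barrier shifts rather than how far.

Carried out on this step, the rule gives 5.2 kcal/mol plus 1.1 kcal/mol, that is 6.3 kcal/mol, and the calculation in the conductor-like model of toluene has 6.0 kcal/mol; the gap, 0.3 kcal/mol, lies inside the margin; with nothing added the gap would be 0.8 kcal/mol.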